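`CC[C:3]#[N+:7][N-:5]C.C[Si](C)(C)[C:1]#[CH:8]`

Let me fix what stays the same. Both reactions start from one molecule, `CC[C:3]#[N+:7][N-:5]C`. Its chain runs from C3 through N7 to N5, with an ethyl group on C3, a methyl group on N5, and C3-N7 drawn as a triple bond. Both reactions bring this chain to a triple bond, C1-C8, and in both C8 carries a hydrogen. The atoms pair up in the same way each time. C3 bonds to C1 and N5 bonds to C8. Two bonds form, and a ring of five atoms closes: C3, N7, N5, C8, C1. I write out the first reaction in full: `CC[C:3]#[N+:7][N-:5]C.C[Si](C)(C)[C:1]#[CH:8]>>CC[c:3]1[n:7][n:5](C)[cH:8][c:1]1[Si](C)(C)C`. Now the second: `CC[C:3]#[N+:7][N-:5]C.O=[N+]([O-])c1ccc([C:1]#[CH:8])cc1>>CC[c:3]1[n:7][n:5](C)[cH:8][c:1]1-c1ccc([N+](=O)[O-])cc1`.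

So what is changed? Only the group on C1. It is trimethylsilyl in one member and 4-nitrophenyl in the other. I place it now. C1 gains a bond in this step, and the group sits directly on that atom. C8 is the neighbour of C1, and the group is one atom away from the other new bond.

That leaves me with three questions. What does the change do to the barrier? What happens at each of the two new bonds? What charge does C1 carry in each member?

I take the barrier now. What follows is electronic energy at ωB97M-V/def2-TZVP on geometries from B3LYP-D3(BJ)/def2-SVP in the gas phase wherever nothing else is named, with each barrier counted from the separated molecules. On that footing, from the 4-nitrophenyl member to the trimethylsilyl member the barrier in electronic energy above the separated molecules at ωB97M-V/def2-TZVP//B3LYP-D3(BJ)/def2-SVP in the gas phase goes up by 1.5 kcal/mol, from 4.4 kcal/mol to 5.9 kcal/mol.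

Next I look at each saddle point, and I need my terms for that. Here the charges are IAO charges and the bond orders are of Wiberg's kind, in the IAO basis, at B3LYP-D3(BJ)/def2-SVP. The group stands on C1. The bond to ask about is C3-C1, and I check the atoms of the other new bond alongside it. The two members are about the same in the C3-C1 distance, the charge on N5 and the charge on C8, all at the transition state.

I move on to N5-C8. How long is it at the saddle point? N5-C8 at the transition state of the trimethylsilyl member, 2.28 Å, is longer than that bond at the transition state of the 4-nitrophenyl member, 2.23 Å. How do the two new bonds stand against each other in the silyl case? At the transition state of the trimethylsilyl member, N5-C8 and C3-C1 are about equally far along. And where on the path does the saddle point lie? The transition state is early in both members.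

Now the atom that carries the group. The charge on C1 at the transition state of the 4-nitrophenyl member, -0.08 e, is more positive than that at the transition state of the trimethylsilyl member, -0.37 e. C3 is the atom that bonds to C1, so I read it next. The charge on C3 at the transition state of the 4-nitrophenyl member, 0.04 e, is more positive than that at the transition state of the trimethylsilyl member, 0.01 e.

Where does each step end? Both end at the closed ring. The reaction energy in electronic energy between the separate, relaxed molecules of the two sides at ωB97M-V/def2-TZVP//B3LYP-D3(BJ)/def2-SVP in the gas phase for the 4-nitrophenyl member, -113.9 kcal/mol, is lower than that for the trimethylsilyl member, -107.8 kcal/mol.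

One comparison of the barriers remains. The barrier in electronic energy above the separated molecules at B3LYP-D3(BJ)/def2-SVP in the gas phase for the 4-nitrophenyl member, 0.5 kcal/mol, is lower than that for the trimethylsilyl member, 2.4 kcal/mol.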